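`CC[S+:5]([CH2:9][CH3:3])[CH-:8]c1cc(F)cc(F)c1`

C8, which bears the negative formal charge, carries one hydrogen and a phenyl ring with fluorine atoms at both meta positions; its neighbour S5 bears the positive formal charge and carries two ethyl groups beside C8, and in one of these C9 is the carbon bound to S5 and C3 is the methyl end, which holds H3: `CC[S+:5]([CH2:9][CH3:3])[CH-:8]c1cc(F)cc(F)c1>>[CH2:3]=[CH2:9].CC[S:5][CH2:8]c1cc(F)cc(F)c1`. As drawn, from left to right, this step is an alpha',beta elimination of a free sulfonium ylide over five centres, the ylide carbon taking the beta hydrogen, giving an alkene and a sulfide. The reactant `CC[S+:5]([CH-:8]c1cc(F)cc(F)c1)[CH2:9][CH3:3]` is neutral overall, a sulfonium ylide with its two opposite formal charges on adjacent atoms. The product side holds two separate molecules, neither with a formal charge. One is ethene, `[CH2:3]=[CH2:9]`, built from C3 and C9 with two hydrogens on each. The other is the sulfide `CC[S:5][CH2:8]c1cc(F)cc(F)c1`, in which S5 is bonded to C8 and to the unlabelled ethyl group. On the product side H3-C8 is new, and C8 carries two hydrogens beside its ring. H3-C3 is gone: H3 passes from C3 to C8. C9-S5 is gone too. C3-C9 rises to a double bond. All energies are electronic energies in the gas phase; the two levels differ in how the energy is computed, not in the structures: the geometries are those of B3LYP-D3(BJ)/def2-SVP; reaction energies are differences between the separate, relaxed molecules of the two sides. The reaction energy of this step is -21.9 kcal/mol at B3LYP/def2-SVP, -17.7 kcal/mol at B3LYP-D3(BJ)/def2-SVP: a shift of +4.2 kcal/mol. Over 62 counted steps of this class, the shift has its median at +7.5 kcal/mol; +5.4 kcal/mol to +10.6 kcal/mol holds eight of ten; this step, not one of those counted, lies under that span. With a further step of this class in hand, the class's rule gives that step's reaction energy at B3LYP-D3(BJ)/def2-SVP as the one at B3LYP/def2-SVP plus 7.5 kcal/mol, give or take 3.1 kcal/mol (how far that span reaches from its median); that margin is on the change of level alone. Applied to this step, the rule turns -21.9 kcal/mol into -14.4 kcal/mol (plus 7.5 kcal/mol), against -17.7 kcal/mol at B3LYP-D3(BJ)/def2-SVP; the two values lie 3.3 kcal/mol apart, outside the margin; taken over unchanged, the value at B3LYP/def2-SVP would lie 4.2 kcal/mol from the one at B3LYP-D3(BJ)/def2-SVP.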